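`[H]/N=[CH:3]/[C:1](N)=[CH:6]/N`

The bonds of this step change in a ring of four atoms at the saddle point, C3, H3, C6 and C1, and the reaction as drawn is `[H]/N=[CH:3]/[C:1](N)=[CH:6]/N>>N=[C:3]=[C:1](N)[CH2:6]N`.

The steps of one class all share one pattern of changing bonds between the same elements; in this step a carbon-hydrogen bond forms, a carbon-hydrogen bond breaks, a carbon-carbon single bond becomes a double bond and a carbon-carbon double bond becomes a single bond; the members are steps that start from one molecule, taken from a public data set and computed anew. In the steps of one class the same bonds change and the same ones share an atom; the members have at most 8 non-hydrogen atoms.

Reactant first, for later me: it's an open chain of three carbons, C3, C1 and C6, with C1 in the middle and one nitrogen on each carbon. C3 is an imine carbon: it carries H3 and a double bond to a nitrogen that bears one hydrogen of its own. C1 carries an amino group and a double bond to C6. C6 carries an amino group and one hydrogen. C3 and C6 are each joined to C1 and have no bond to each other, so the hydrogen changes partner between two carbons linked through C1. Now the bonds: C3-H3 breaks and C6-H3 forms, while C1-C3 rises to a double bond and C1-C6 drops to a single bond. The product is a ketenimine: C3 bears no hydrogen and has double bonds to both its nitrogen and C1, and C6 is a methylene carbon with an amino group.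

B3LYP-D3(BJ)/def2-SVP, gas phase, for energies, geometries and harmonic frequencies alike; in this class one molecule passes through the saddle point, and both barriers count from the minimum at the reactant end of the path. The energy that vibrations keep at absolute zero, the zero-point energy, differs between starting point and saddle point: that difference is added to the electronic barrier. A correction of -4.5 kcal/mol leads from this step's barrier of 69.5 kcal/mol in electronic energy to 65.0 kcal/mol with zero-point energy. 194 steps counted for the class: a median correction of -4.1 kcal/mol, four in five between -4.6 kcal/mol and -3.4 kcal/mol; this step's correction lies inside that range. To estimate a further step of this class, take 4.1 kcal/mol off its electronic barrier and expect to be within 0.7 kcal/mol, as for at least four in five counted steps. 69.5 kcal/mol less 4.1 kcal/mol leaves 65.4 kcal/mol; computed: 65.0 kcal/mol; the gap, 0.4 kcal/mol, lies inside the margin.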